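Notes to self on one step. Start from the drawing: `C[N:2]=[C:4]=NCC#N.[O:6]=[CH:7][OH:3]>>C[NH:2]/[C:4](=N/CC#N)[O:6][CH:7]=[O:3]`. On the left, N2 carries a methyl group and is double-bonded to C4, the middle carbon of its chain; C4's other double bond goes to a nitrogen that carries a methylene with a cyano group on it. In the formic acid, C7 has its own hydrogen, O6 is the carbonyl oxygen, and O3 is the hydroxyl oxygen with H3 on it. As drawn, from left to right, this step is an addition of a carboxylic acid to a carbodiimide over a ring of six, giving the O-acylisourea.

Now the two sides against each other. N2-H3 and C4-O6 are the two bonds that form, and O3-H3 breaks. C7-O3 rises to a double bond. N2-C4 drops to a single bond. O6-C7 drops to a single bond. The double bond from C4 to the second nitrogen stays in the drawing, with the methylene and the cyano group still on that nitrogen.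

The geometries come from B3LYP-D3(BJ)/def2-SVP: the saddle point and the minima on both sides were optimised there, and each other level in these notes is a single point on those structures. Open questions: how far does the barrier differ at M06-2X/6-31G(d)? How far at PBE0-D3(BJ)/def2-TZVP? And what happens to it when the zero moves from the separated molecules to the complex?

Unless the sentence names something else, read every energy as electronic energy at B3LYP-D3(BJ)/def2-SVP in the gas phase and every barrier as measured from the separated molecules. Shifts first, barriers afterwards. In electronic energy in the gas phase, the change from B3LYP-D3(BJ)/def2-SVP to M06-2X/6-31G(d)//B3LYP-D3(BJ)/def2-SVP raises the barrier, counted from the separated molecules, by 4.2 kcal/mol. Next, the other single-point level: in electronic energy in the gas phase, the change from B3LYP-D3(BJ)/def2-SVP to PBE0-D3(BJ)/def2-TZVP//B3LYP-D3(BJ)/def2-SVP raises the barrier, counted from the separated molecules, by 4.2 kcal/mol.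

Now the barriers themselves, in that order. The first single point gives a barrier that comes to 5.8 kcal/mol above the separated molecules, in electronic energy at M06-2X/6-31G(d)//B3LYP-D3(BJ)/def2-SVP in the gas phase. The second gives a barrier that comes to 5.8 kcal/mol above the separated molecules, in electronic energy at PBE0-D3(BJ)/def2-TZVP//B3LYP-D3(BJ)/def2-SVP in the gas phase. The optimisation's own energies give a barrier that comes to 1.6 kcal/mol above the separated molecules, in electronic energy at B3LYP-D3(BJ)/def2-SVP in the gas phase.

Then the question of the zero. The step has a barrier that comes to 16.1 kcal/mol above the complex of the two partners, in electronic energy at B3LYP-D3(BJ)/def2-SVP in the gas phase. Counted from the complex of the two partners the barrier in electronic energy at B3LYP-D3(BJ)/def2-SVP in the gas phase is 14.5 kcal/mol higher than counted from the separated molecules. The depth of the complex is no sharp number here: in a double-zeta basis close partners borrow each other's basis functions, and that lowers both the complex and the transition state by a few kcal/mol against the separated molecules.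

Last, the two sides of the step. The product `C[NH:2]/[C:4](=N/CC#N)[O:6][CH:7]=[O:3]` has H3 and the methyl group on N2, O6 on C4, and C7 double-bonded to O3. How far apart in energy do the two sides lie at each level? The first single point has a reaction energy that comes to -26.8 kcal/mol between the separate, relaxed molecules of the two sides, in electronic energy at M06-2X/6-31G(d)//B3LYP-D3(BJ)/def2-SVP in the gas phase. The second has a reaction energy that comes to -20.9 kcal/mol between the separate, relaxed molecules of the two sides, in electronic energy at PBE0-D3(BJ)/def2-TZVP//B3LYP-D3(BJ)/def2-SVP in the gas phase. The optimisation's own energies come with a reaction energy that comes to -22.9 kcal/mol between the separate, relaxed molecules of the two sides, in electronic energy at B3LYP-D3(BJ)/def2-SVP in the gas phase.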